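On the diene `F/[CH:8]=[CH:9]/[CH:4]=[CH2:3]` the fluorine stands on the terminal carbon C8, and the other terminus, C3, is a bare methylene end. The inner atoms C9 and C4 carry hydrogen alone. On the aldehyde `Brc1ccc(C[CH:2]=[O:7])cc1` the carbonyl carbon C2 bears one hydrogen and a methylene group, and that methylene links it to a ring with bromine para to the link. O7 carries no further group.

Which atoms can meet? The two ends of the diene and the two ends of the carbonyl group can pair in two ways, and each pairing closes a new six-membered ring holding one oxygen. In both pairings two bonds form, C2-O7, C8-C9 and C3-C4 drop to single bonds, and C9-C4 rises to a double bond. The ortho paths join C8 to C2 and C3 to O7, as in `F/[CH:8]=[CH:9]/[CH:4]=[CH2:3].Brc1ccc(C[CH:2]=[O:7])cc1>>F[C@@H:8]1[CH:9]=[CH:4][CH2:3][O:7][C@H:2]1Cc1ccc(Br)cc1`. The meta paths join C3 to C2 and C8 to O7, as in `F/[CH:8]=[CH:9]/[CH:4]=[CH2:3].Brc1ccc(C[CH:2]=[O:7])cc1>>F[C@H:8]1[CH:9]=[CH:4][CH2:3][C@H:2](Cc2ccc(Br)cc2)[O:7]1`. Each pairing goes by two names, exo and endo, with the same bonds changing. The exo ortho product `F[C@@H]1C=CCO[C@H]1Cc1ccc(Br)cc1` and the endo ortho product `F[C@H]1C=CCO[C@H]1Cc1ccc(Br)cc1` differ in drawn stereochemistry alone, as do the exo meta product `F[C@H]1C=CC[C@H](Cc2ccc(Br)cc2)O1` and the endo meta product `F[C@H]1C=CC[C@@H](Cc2ccc(Br)cc2)O1`.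

What should the structures alone lead one to expect? The forecaster reasoned that the fluorine on C8 would donate a lone pair into the diene and concentrate the highest occupied orbital on C3. It reasoned that C2 would be the electron-poor end of the carbonyl group, and that C3 with C2 would be the matched pairing. The forecaster argued that the meta paths would also gain from a carbon carrying both fluorine and oxygen. It thought that the ortho paths would press two substituted centres together. The forecaster expected that both meta paths would lie below both ortho paths. Within each pairing the forecaster judged that the orientation of the benzyl group would decide between exo and endo. It expected that contact between that group and the diene hydrogens would place each exo path below its endo partner.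

Here the level is ωB97M-V/def2-TZVP//B3LYP-D3(BJ)/def2-SVP in the gas phase, energies are told in electronic energy and a barrier is measured from the separated molecules, save where something else is named. On the order of the four paths, the blind forecast that the barriers would rise in the order the exo meta path, the endo meta path, the exo ortho path and the endo ortho path holds as far as the calculation tells them apart: in rising order of the barrier in electronic energy above the separated molecules at ωB97M-V/def2-TZVP//B3LYP-D3(BJ)/def2-SVP in the gas phase: the endo meta path, 19.8 kcal/mol, and the exo meta path, 20.5 kcal/mol, about the same; the endo ortho path, 23.9 kcal/mol, and the exo ortho path, 24.5 kcal/mol, about the same.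

What of the two meta paths? The barrier in electronic energy above the separated molecules at ωB97M-V/def2-TZVP//B3LYP-D3(BJ)/def2-SVP in the gas phase of the exo meta path and that of the endo meta path lie 0.7 kcal/mol apart, which counts as about the same. For this pair, the endo meta path and the exo meta path lie too close to name a winner.

And the ortho paths, set beside the endo meta path? The barrier in electronic energy above the separated molecules at ωB97M-V/def2-TZVP//B3LYP-D3(BJ)/def2-SVP in the gas phase of the exo ortho path lies 4.7 kcal/mol above that of the endo meta path. In the other ortho case, the barrier in electronic energy above the separated molecules at ωB97M-V/def2-TZVP//B3LYP-D3(BJ)/def2-SVP in the gas phase of the endo ortho path lies 4.1 kcal/mol above that of the endo meta path.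

How far have the bonds come at the transition states? The bond orders are of Wiberg's kind, in the IAO basis and the charges are IAO charges, at B3LYP-D3(BJ)/def2-SVP. The meta paths show 2.06 Å for C3-C2 and 2.05 Å for C8-O7 at the transition state of the exo meta path, then 2.02 Å for C3-C2 and 2.07 Å for C8-O7 at the transition state of the endo meta path. At the transition state of the exo meta path, C3-C2 is further along than C8-O7, and C3-C2 is further along than C8-O7 at the transition state of the endo meta path. The transition state of the exo meta path is early, and the transition state of the endo meta path is early.

The ortho paths show 2.05 Å for C8-C2 and 2.03 Å for C3-O7 at the transition state of the exo ortho path, then 2.03 Å for C8-C2 and 2.04 Å for C3-O7 at the transition state of the endo ortho path. The transition state of the exo ortho path is central, and the transition state of the endo ortho path is central.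

Next comes the carbonyl oxygen, an atom that all four paths share. The meta paths have O7 with a charge of -0.48 e at the transition state of the endo meta path, then O7 with a charge of -0.47 e at the transition state of the exo meta path. The ortho paths have O7 with a charge of -0.44 e at the transition state of the exo ortho path, then O7 with a charge of -0.45 e at the transition state of the endo ortho path.

Does the charge on O7 go along with the barrier?

Among the four paths, in every pair that differs in both, the lower barrier in electronic energy above the separated molecules at ωB97M-V/def2-TZVP//B3LYP-D3(BJ)/def2-SVP in the gas phase goes with the more negative charge on O7 at the transition state; in one further pair the barrier differs though that charge does not.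

Now the reaction energies of the four paths. In rising order of the reaction energy in electronic energy between the separate, relaxed molecules of the two sides at ωB97M-V/def2-TZVP//B3LYP-D3(BJ)/def2-SVP in the gas phase: the exo meta path, -38.1 kcal/mol; the endo meta path, -35.9 kcal/mol; the exo ortho path, -30.0 kcal/mol; the endo ortho path, -27.1 kcal/mol.

Does the reaction energy go along with the barrier?

Among the four paths, in every pair that differs in both, the lower barrier in electronic energy above the separated molecules at ωB97M-V/def2-TZVP//B3LYP-D3(BJ)/def2-SVP in the gas phase goes with the lower reaction energy between the separate, relaxed molecules of the two sides.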